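`FC(F)(F)[C:7]1=[N:4][C@@H:5](c2ccc(Cl)cc2)[CH2:2]1>>FC(F)(F)[C:7](/[N:4]=[CH:5]/c1ccc(Cl)cc1)=[CH2:2]`

`CCC(=O)[C@H:5]1[CH2:2][C:7](C(F)(F)F)=[N:4]1>>CCC(=O)/[CH:5]=[N:4]/[C:7](C(F)(F)F)=[CH2:2]`

The two reactions drawn here belong to one class: read from left to right, each is a four-electron ring opening of a 1-azetine.

The 4-chlorophenyl member and the propanoyl member share one ring and one set of bond changes. Each reactant is a neutral four-membered ring of three carbons and one nitrogen, with one carbon-nitrogen double bond in it. Around that ring, C7 carries a trifluoromethyl group and is doubly bound to N4, N4 is bound to C5, C5 is bound to the methylene carbon C2, and C2 is bound back to C7. In both reactions one bond breaks, C2-C5, and the ring opens; no new bond forms between atoms that were apart. C2-C7 rises to a double bond, N4-C5 rises to a double bond, and C7-N4 drops to a single bond. Each product is an open chain in which the methylene end C2 is doubly bound to C7, C7 bears the trifluoromethyl group and is singly bound to N4, and N4 is doubly bound to C5. The two members differ in one group, and that group stands directly on C5, an atom of the breaking bond C2-C5 and of N4-C5. In the 4-chlorophenyl member, C5 bears a benzene ring with chlorine para to the point of attachment. In the propanoyl member, C5 bears a carbonyl carbon that carries an ethyl group. Besides this group, C5 has one hydrogen in reactant and product alike.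

No structure is optimised anew for the other kind of energy: geometries and harmonic frequencies are those of B3LYP-D3(BJ)/def2-SVP; the numbers compared are barriers at B3LYP-D3(BJ)/def2-SVP in the gas phase; the two barriers have one kind of zero: the reactant at its lowest located minimum; two barriers that lie 1.0 kcal/mol or less apart count as too close to call; for the free energies every molecule counts as an ideal gas at 1 atm and 298.15 K.

In electronic energy the calculation gives 25.7 kcal/mol for the 4-chlorophenyl member and 31.7 kcal/mol for the propanoyl member; the 4-chlorophenyl member's is the lower by 6.0 kcal/mol.

In free energy one finds a barrier of 24.0 kcal/mol for the 4-chlorophenyl member and of 29.8 kcal/mol for the propanoyl member; the gap is 5.8 kcal/mol, and the lower barrier is the 4-chlorophenyl member's.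

The 4-chlorophenyl member's barrier moves by -1.7 kcal/mol from electronic energy to free energy, the propanoyl member's by -1.9 kcal/mol; the gap, the propanoyl member's barrier less the 4-chlorophenyl member's, goes from +6.0 kcal/mol to +5.8 kcal/mol: a move of 0.2 kcal/mol.

For the 399 pairs counted in this class, which 336 reactions make up, a gap moves by 0.3 kcal/mol in the median where a barrier moves by 1.6 kcal/mol (sizes alone), and by 0.7 kcal/mol or less in eight pairs of ten; of the 266 pairs whose gap is called in electronic energy, the order is kept in free energy by 251, turned round by none and too close to call for 15; this pair is one of those counted.

With a further pair of the class in view, the gap in electronic energy stands for the gap in free energy, give or take 0.7 kcal/mol in eight cases of ten; against a gap's 0.3 kcal/mol, a barrier's own median move is 1.6 kcal/mol: twice as much or more; these numbers are on the change of the kind of energy alone, not on how true the harmonic treatment is.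

For this pair the gap's move is 0.2 kcal/mol: within the 0.7 kcal/mol of eight in ten; the pair's order holds: the 4-chlorophenyl member has the lower barrier in electronic energy and in free energy.

How often such an estimate holds was counted on some computed cases of the class; for further cases it may hold less often.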